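What exactly happens to the bonds in `CC[C@@:2]1(CC(=O)OC)[CH2:7][C:3](=O)[O:9]1>>CC[C:2](CC(=O)OC)=[O:9].O=[C:3]=[CH2:7]`, and which barrier do I quote for this step?

Two bonds have to break, C7-C2 and O9-C3. C7-C3 and C2-O9 each rise to a double bond, and no bond forms between atoms that were apart. The step drawn here, read from left to right, is a [2+2] cycloreversion of a beta-lactone to a ketene and a carbonyl compound.

Let us go through the reactant slowly, since everything can be read from the drawing. It holds one ring, a four-membered one, made of C2, C7, C3 and O9. Walking round it, C2 is joined to C7, C7 to C3, C3 to O9, and O9 back to C2. C3 is the carbonyl carbon of the lactone: beyond its two ring bonds it carries a doubly bonded oxygen that has no label, and that oxygen stays on C3 in the product. C7 is a methylene carbon with two hydrogens. O9 is the ring oxygen. C2 bears no hydrogen: beyond its two ring bonds it carries an ethyl group and a side chain, a methylene group attached to a methyl ester. C2 is also a stereocentre as drawn. Neither the ethyl group nor the side chain has a bond among those that change.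

Now make the cuts. C7-C2 and O9-C3 are opposite edges of the ring, so breaking both splits one molecule into two, with C2 and O9 in one fragment and C3 and C7 in the other. The first fragment is the ketone `CC[C:2](=[O:9])CC(=O)OC`, with a new double bond from C2 to O9; C2 keeps its ethyl group and side chain and is no longer a stereocentre. The second is the ketene `[CH2:7]=[C:3]=O`, with a new double bond from C7 to C3 beside the one C3 already had to its oxygen.

Counted from the reactant at its lowest located minimum; in this class one molecule passes through the saddle point; all at B3LYP-D3(BJ)/def2-SVP, geometries and harmonic frequencies too, as an ideal gas at 298.15 K and 1 atm. A Gibbs free energy of activation adds to the electronic barrier the changes in zero-point energy, thermal enthalpy and, times minus the temperature, entropy. This reaction's barrier: 51.1 kcal/mol in electronic energy, 48.6 kcal/mol in free energy; the correction is -2.5 kcal/mol. 166 reactions of the class are counted: their median correction is -3.4 kcal/mol, and four of five run from -4.2 kcal/mol to -2.7 kcal/mol; here it lies over that range. A margin of 0.8 kcal/mol around the electronic barrier less 3.4 kcal/mol took in at least four in five of these reactions: keep it for a further reaction. 51.1 kcal/mol less 3.4 kcal/mol leaves 47.7 kcal/mol; computed: 48.6 kcal/mol; the gap, 0.9 kcal/mol, lies outside the margin.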